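Which bonds have to be made and broken in `C[CH-:9]/[NH+:6]=[N:3]\O.C[CH3:8]>>C[CH:9]([NH:6][NH:3]O)[CH2:8]C`, and what barrier does the calculation find for this step?

Two bonds have to be made, C9-C8 and N3-H8, and one has to be broken, C8-H8. The steps of one class all share one pattern of changing bonds between the same elements; in this step a carbon-carbon bond forms, a hydrogen-nitrogen bond forms, a carbon-hydrogen bond breaks and a nitrogen-nitrogen double bond becomes a single bond; the members are steps that start from two molecules, taken from a public data set and computed anew. In the steps of one class the same bonds change and the same ones share an atom; the members have at most 9 non-hydrogen atoms.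

Take the two molecules in turn. The one on the left, `C[CH-:9]/[NH+:6]=[N:3]\O`, is a short open chain with formal charges on neighbouring atoms. C9 carries a methyl group, one hydrogen and a formal negative charge, and it is joined to N6. N6 carries one hydrogen and a formal positive charge, and a double bond links it to N3. N3 bears a hydroxyl group and, as drawn, no hydrogen. The partner, `C[CH3:8]`, is ethane: C8 is one of its two methyl carbons, and H8 is one of the three hydrogens on C8. C8 and H8 go to different atoms of the chain, C8 to C9 and H8 to N3, and these two atoms stand two bonds apart with N6 between them. In the product, `C[CH2:8][CH:9](C)[NH:6][NH:3]O`, C9 bears a new ethyl group built on C8, N3 bears the former H8 beside its hydroxyl group, and every atom is formally neutral.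

Electronic energies in the gas phase, barriers from the separated molecules; both levels on geometries from B3LYP-D3(BJ)/def2-SVP. This step's barrier reads 51.8 kcal/mol at B3LYP/def2-SVP and 45.9 kcal/mol at B3LYP-D3(BJ)/def2-SVP, a move by -5.9 kcal/mol. Over 44 steps of the class, computed alike, that change has a median of -5.6 kcal/mol; its middle eight tenths run from -6.8 kcal/mol to -4.4 kcal/mol: this step lies inside that span. The barrier at B3LYP-D3(BJ)/def2-SVP of a next step computed alike is estimated by its barrier at B3LYP/def2-SVP with the class's median added, give or take 1.2 kcal/mol: of the steps counted, eight of ten or more bear that out. For this step the sum of 51.8 kcal/mol and the median is 46.2 kcal/mol; the barrier at B3LYP-D3(BJ)/def2-SVP is 45.9 kcal/mol, 0.3 kcal/mol away, within the allowance; without the median the distance is 5.9 kcal/mol. This step is itself among the 44 steps counted.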